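`CC(=O)[N-:6]/[N+:8](C)=[N:3]/C.CC[C:4]#[C:7]C`

The ring in which the bonds change has five atoms, N3, N8, N6, C7 and C4, and the reaction as drawn is `CC(=O)[N-:6]/[N+:8](C)=[N:3]/C.CC[C:4]#[C:7]C>>CC[C:4]1=[C:7](C)[N:6](C(C)=O)[N:8](C)[N:3]1C`. The step drawn here, read from left to right, is a 1,3-dipolar cycloaddition of an azimine to an alkyne.

On the left stands a chain of three nitrogen atoms, `C/[N:3]=[N+:8](\C)[N-:6]C(C)=O`. N3 carries a methyl group, N8 carries a methyl group and N6 carries an acetyl group. N3 and N8 are joined by a double bond, N8 and N6 by a single bond; the formal positive charge sits on N8 and the formal negative charge on N6. The other partner, `C[C:7]#[C:4]CC`, has a triple bond between C4 and C7, with an ethyl group on C4 and a methyl group on C7.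

On the right the same atoms are closed into a ring, `CC[C:4]1=[C:7](C)[N:6](C(C)=O)[N:8](C)[N:3]1C`, and the formal charges are gone. Two bonds form, N3-C4 and N6-C7. N3-N8 drops to a single bond, and C4-C7 is drawn as a double bond in the ring. The acetyl group stays on N6, which is now joined to C7, and the ethyl group stays on C4, which is now joined to N3. The drawing gives neither the height of the path nor the order of these changes, and those are matters for the calculation.

What follows is electronic energy at B3LYP-D3(BJ)/def2-SVP in the gas phase wherever nothing else is named, with each barrier counted from the complex of the two partners. Charges are IAO charges and bond orders are Wiberg bond orders in the IAO basis.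

The atoms to watch are N3 and C4, and N6 and C7: 3% into the stretch of the path in which the bonds change, the electronic energy at B3LYP-D3(BJ)/def2-SVP in the gas phase stands at 8.3 kcal/mol above the complex of the two partners; N3-C4 is 2.57 Å long (bond order 0.07), N6-C7 is 2.63 Å long (0.05).

Where on the path does the transition state lie? The transition state lies at 40% of the stretch of the path in which the bonds change. Judged by how far the bond changes have come, the transition state is early.

And how high does it stand? The calculation finds a 15.1 kcal/mol barrier in electronic energy above the complex of the two partners at B3LYP-D3(BJ)/def2-SVP in the gas phase. Beside it stands an 18.5 kcal/mol barrier in electronic energy above the complex of the two partners at ωB97M-V/def2-TZVP//B3LYP-D3(BJ)/def2-SVP in the gas phase.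

Do N3-C4 and N6-C7 change together or one after the other? Along the path N3-C4 and N6-C7 change together. N3-C4 is half changed at 55% of the stretch of the path in which the bonds change, and N6-C7 is half changed at 57% of that stretch.

At the transition state, has either of these bonds come further than the other? At the transition state, N3-C4 and N6-C7 are about equally far along.

The same pairs of atoms, N3 with C4 and N6 with C7, are the ones to look at again: 96% into the stretch of the path in which the bonds change, the electronic energy at B3LYP-D3(BJ)/def2-SVP in the gas phase stands at 29.8 kcal/mol below the complex of the two partners; N3-C4 is 1.51 Å long (bond order 1.00), N6-C7 is 1.56 Å long (0.90).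

The point at 96% of that stretch is not the path's end: its energy stands 18.3 kcal/mol above the minimum at the product end of the path. For the whole step the calculation gives a -48.1 kcal/mol reaction energy in electronic energy between the minima at the two ends of the path at B3LYP-D3(BJ)/def2-SVP in the gas phase.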